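The groups on the reacting atoms can be read straight off the drawing: `COC(=O)[C@:4]12[C@@H](C(F)(F)F)[C@H](C)[C@H:7]([CH:1]=[CH:8]1)[O:9][C:2]2=O>>COC(=O)[C:4]1=[CH:8][CH:1]=[CH:7][C@@H](C)[C@@H]1C(F)(F)F.O=[C:2]=[O:9]`. C4 carries the methyl ester group and has no hydrogen. C7 carries one hydrogen. C4 and C7 are joined by three short chains. The first runs through C8 and C1, two carbons that each bear one hydrogen and share a double bond. The second runs through C2 and O9: C2 is a carbonyl carbon bonded to C4, and O9 is the oxygen that links C2 to C7. The third runs through two saturated carbons, each with one hydrogen. The one bonded to C4 bears a trifluoromethyl group, and the one bonded to C7 bears a methyl group.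

In the reaction, the chain through C2 and O9 leaves the molecule. C4-C2 breaks and C7-O9 breaks, while O9-C2 rises to a double bond, and C2 with its two oxygens departs as carbon dioxide. In the part left behind, C4-C8 rises to a double bond, C1-C7 rises to a double bond, and C8-C1 drops to a single bond. The carbon ring of this product has six atoms. C4 is now a double-bond carbon with the ester group on it, and C7 is a double-bond carbon with one hydrogen.

For this reaction's class there is a card (the numbers of one class's reactions, counted together), made from 42 reactions that we computed ourselves; as drawn, each is a retro-Diels-Alder loss of carbon dioxide from the bicyclic adduct of a 2-pyrone and an alkene; these reactions all start from the adduct of a 2-pyrone and an (E)-1,2-disubstituted alkene. Energies are electronic energies at ωB97M-V/def2-TZVP//B3LYP-D3(BJ)/def2-SVP in the gas phase; a barrier counts from the minimum at the reactant end of the path. 38.3 kcal/mol is the card's median barrier, and 35.5 kcal/mol to 39.2 kcal/mol holds eight of ten of its barriers. On its own members, one left out at a time, the card's estimate errs by 1.2 kcal/mol on the mean and stays within two kcal/mol for 76% of them. Left out in its turn, this reaction is given 38.3 kcal/mol. This reaction's calculated barrier is 38.6 kcal/mol. Of the card's barriers eight in ten fill a range, and this one lies inside it. The estimate came out 0.3 kcal/mol too low, a miss smaller than the card's mean error of 1.2 kcal/mol. At the saddle point, for C4-C2 eight of ten of the card's reactions have 1.77 Å to 1.89 Å, the card estimates 1.79 Å, and the calculation gives 1.90 Å; for C7-O9 eight of ten of the card's reactions have 2.08 Å to 2.22 Å, the card estimates 2.18 Å, and the calculation gives 2.09 Å.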